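On seeing the structures, the forecaster thought of a ring opening in which one ring bond is cut and no new bond is made in return. The reactant `C[c:6]1[cH:5][nH:2][c:8](O)[n:1]1` is a five-membered ring that carries a methyl group on C6 and a hydroxyl group on C8. In the labelled form `C[c:6]1[n:1][c:8](O)[nH:2][cH:5]1` the ring runs from N1 through C8, N2 and C5 to C6. The product `[H]/[N:2]=[CH:5]\[C:6](C)=[N+:1]=[C-:8]O` is an open chain. N2-C8 breaks, and N2 ends the chain as an imine nitrogen that keeps its hydrogen, while C8 ends it on the other side, still bearing the hydroxyl group and drawn with a negative formal charge next to a positive N1.

The forecaster reasoned that the electrons of the breaking bond would pass into the pi system of the chain. It reasoned that the ring would give up its cyclic stabilization for an open chain with a costly terminal unit, so that the product should lie high above the reactant. The methyl group was expected to matter hardly at all, and the hydroxyl group was expected to give only limited help at C8. The forecaster concluded that the transition state should therefore look like the product, with the breaking bond stretched beyond a normal single bond. The barrier was expected to stand only somewhat above the reaction energy.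

The geometry comes before the energies. As to the course of the path, the path has a single stage. The calculation gives an N2-C8 distance of 1.36 Å at the reactant end of the path and an N2-C8 distance of 2.26 Å at the transition state. For the electronic description, charges are IAO charges and bond orders are Wiberg bond orders in the IAO basis. The calculation finds a bond order of 0.36 for N2-C8 at the transition state, and N2-C8 stands at 75% of its change in bond order. The other ring bonds at the same point show a bond order of 1.38 for C6-N1, a bond order of 1.31 for C6-C5 and a bond order of 1.58 for C5-N2. The charges on the two atoms that part can be read at both points. The calculation gives C8 with a charge of 0.39 e at the reactant end of the path and N2 with a charge of -0.26 e. At the saddle point it gives C8 with a charge of 0.18 e at the transition state and N2 with a charge of -0.40 e.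

The question of height needs a convention: the level is B3LYP-D3(BJ)/def2-SVP in the gas phase and the energies are given in electronic energy, unless something else is named; a barrier is counted from the minimum at the reactant end of the path. The calculation gives a reaction energy of 65.3 kcal/mol in electronic energy between the minima at the two ends of the path at B3LYP-D3(BJ)/def2-SVP in the gas phase. For the climb to the saddle point, the same saddle point gives a barrier in electronic energy above the minimum at the reactant end of the path in the gas phase of 82.7 kcal/mol at M06-2X/def2-TZVP, 80.7 kcal/mol at ωB97M-V/def2-TZVP and 76.2 kcal/mol at B3LYP-D3(BJ)/def2-SVP.

The guesses can now be taken one at a time. On the breaking bond, the blind forecast of 2.20 Å for N2-C8 at the transition state came out 0.06 Å too short, which counts as a hit. On the place of the saddle point along the path, the blind forecast that the transition state would be late holds: the transition state is late. On the height, the blind forecast of 70.0 kcal/mol for the barrier in electronic energy above the minimum at the reactant end of the path at B3LYP-D3(BJ)/def2-SVP in the gas phase came out 6.2 kcal/mol too low.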